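The groups at the reacting atoms can be read off `C[C:3](=[O:4])[C:9](C1OCCO1)=[C:7]=[O:2].[CH:6]#[CH:1]>>C[c:3]1[o:4][cH:6][cH:1][c:7](=[O:2])[c:9]1C1OCCO1`: C9, the substituted carbon of the ketene, bears an acetyl group, with C3 as its carbonyl carbon and O4 as its carbonyl oxygen, and a dioxolanyl group, a saturated five-membered ring with two oxygens, joined through the carbon between those oxygens.

As drawn, from left to right, this step is a [4+2] cycloaddition of an alpha-oxoketene with an alkyne to a 4H-pyran-4-one.

A methyl group stands on C3. C7, the carbonyl carbon of the ketene, is bonded to C9 and O2, and each alkyne carbon, C6 and C1, carries one hydrogen. Two bonds form: O4-C6 joins the acetyl oxygen to one alkyne carbon, and C7-C1 joins the ketene carbon to the other. In the same step, O4-C3 drops to a single bond, C9-C7 drops to a single bond, and C3-C9 rises to a double bond. C6-C1, a triple bond in the alkyne, is a double bond in the product. The ring of the product has six members, C3, O4, C6, C1, C7 and C9, with O4 as its ring oxygen and O2 as the carbonyl oxygen on C7.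

The zero of every barrier is the separated molecules; the structures are the gas-phase ones throughout, and a solvent model is laid on them in single-point calculations; one level serves throughout, B3LYP-D3(BJ)/def2-SVP, and the energies are electronic. This step's barrier stands at 16.1 kcal/mol in the gas phase and at 17.9 kcal/mol in a conductor-like polarizable continuum model of toluene, a shift of +1.8 kcal/mol with the change of medium. Looking at all 277 counted steps of this class, the barrier shifts by a median of +1.4 kcal/mol, in eight of ten steps by +0.8 kcal/mol to +1.8 kcal/mol; this step belongs to those counted and lies at the upper edge of that span. If a further step of this class is in question, the class's rule gives that step's barrier in the conductor-like model of toluene as the one in the gas phase plus 1.4 kcal/mol, plus or minus 0.6 kcal/mol, the span's greatest distance from the median; the margin takes up the spread of the shift: how near a continuum model comes to a real solvent is another matter. With this step's own numbers the rule reads 16.1 kcal/mol plus 1.4 kcal/mol, or 17.5 kcal/mol, beside 17.9 kcal/mol computed in the conductor-like model of toluene, and that leaves 0.4 kcal/mol, inside the margin; had nothing been added, 1.8 kcal/mol would lie between the two. On the same geometries the more reliable ωB97M-V/def2-TZVP gives this step a gas-phase barrier of 23.7 kcal/mol.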